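`[N-:5]=[N+:7]=[O:3].CCC[C:8]1=[CH:2]CCCC1>>CCC[C@:8]12CCCC[C@H:2]1[O:3][N:7]=[N:5]2`

`[N-:5]=[N+:7]=[O:3].CCOC(=O)[C:8]1=[CH:2]CCCC1>>CCOC(=O)[C@:8]12CCCC[C@H:2]1[O:3][N:7]=[N:5]2`

Each of the two reactions drawn here, read from left to right, is a 1,3-dipolar cycloaddition of nitrous oxide to an alkene.

In both the propyl member and the ethoxycarbonyl member, one partner is the same molecule: nitrous oxide, a three-atom chain drawn with O3 at one end, N7 in the centre with a formal positive charge, and N5 at the other end with a formal negative charge. The other partner in each is a cyclohexene, a six-membered carbon ring whose one double bond joins C2 and C8; C2 carries a hydrogen. The bond changes are also common to both. O3-C2 forms and N5-C8 forms, which makes two new bonds, and no drawn bond breaks. C2-C8 drops to a single bond, as does O3-N7. The one group that differs stands on C8, an atom that gains a bond: the propyl member has a three-carbon chain there, and the ethoxycarbonyl member has an ester group attached through its carbonyl carbon. Each product is bicyclic: a five-membered ring of C2, O3, N7, N5 and C8 shares the C2-C8 bond with the six-membered carbon ring. The formal charges of nitrous oxide are gone, and C8 carries no hydrogen in either product.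

All barriers here are electronic energies in the gas phase; which barrier is the lower is said only for gaps over 1.0 kcal/mol; the energies at both levels rest on the geometries optimised at B3LYP-D3(BJ)/def2-SVP; for either member a barrier is the height above the separated molecules.

The propyl member comes to a barrier of 24.2 kcal/mol at B3LYP-D3(BJ)/def2-SVP, the ethoxycarbonyl member to one of 24.9 kcal/mol: 0.7 kcal/mol apart, and so too close to call.

The barriers at B3LYP-D3(BJ)/def2-TZVP are 27.7 kcal/mol for the propyl member and 28.8 kcal/mol for the ethoxycarbonyl member; between the two lies a gap of 1.1 kcal/mol, the propyl member being the lower.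

Set against B3LYP-D3(BJ)/def2-SVP, B3LYP-D3(BJ)/def2-TZVP moves the propyl member's barrier by +3.5 kcal/mol and the ethoxycarbonyl member's by +3.9 kcal/mol; the gap between the two, counted as the ethoxycarbonyl member's barrier less the propyl member's, changes from +0.7 kcal/mol to +1.1 kcal/mol, by 0.4 kcal/mol.

Taking the counted pairs of the class together, 214 pairs of 201 reactions, barriers move by 3.3 kcal/mol in the median, gaps by 0.2 kcal/mol, each taken without its sign; in eight of ten pairs the gap moves by 0.5 kcal/mol at most; among the 120 pairs with a called gap at B3LYP-D3(BJ)/def2-SVP the order is the same at B3LYP-D3(BJ)/def2-TZVP for 111, the other way round for none and too close to call for 9; this pair is among those counted.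

Should a further pair of this class come up, the gap at B3LYP-D3(BJ)/def2-SVP carries over to B3LYP-D3(BJ)/def2-TZVP as it is, within 0.5 kcal/mol in eight cases of ten; a barrier by itself moves by 3.3 kcal/mol in the median, at least twice as far as a gap (0.2 kcal/mol); these numbers leave aside how near either level comes to the truth.

Worked on this pair: a move of 0.4 kcal/mol, within the allowance of 0.5 kcal/mol; and an order that cannot be called at B3LYP-D3(BJ)/def2-SVP is called at B3LYP-D3(BJ)/def2-TZVP: the lower barrier is the propyl member's.

How often such an estimate holds was counted on some computed cases of the class; for further cases it may hold less often.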